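How high is the barrier of this step, when one saddle point can be quoted as so many different numbers?

Look at the step as drawn, `CC(=O)[C:4]#[N+:9][N-:5]C.Cl[C:1]#[CH:6]>>CC(=O)[c:4]1[n:9][n:5](C)[c:1](Cl)[cH:6]1`: the two bonds to be made are C4-C6 and N5-C1. No bond breaks outright. The triple bonds C4-N9 and C6-C1 drop in order in the same step. The product carries a ring of five atoms: C4, N9, N5, C1 and C6. The acetyl group stays on C4, the methyl group on N5 and the chlorine on C1, and C6 keeps its hydrogen.

As drawn, from left to right, this step is a 1,3-dipolar cycloaddition of a nitrile imine to an alkyne.

So there is one saddle point between these two molecules and this ring. What happens to its height when we change the kind of energy? What happens when we change the level of theory, and what happens when we change the medium? We need a fixed starting point for all three questions.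

Here it is: what follows is electronic energy at ωB97M-V/def2-TZVP on geometries from B3LYP-D3(BJ)/def2-SVP in the gas phase wherever nothing else is named, with each barrier counted from the separated molecules. On that footing the calculation finds a barrier of 8.1 kcal/mol in electronic energy above the separated molecules at ωB97M-V/def2-TZVP//B3LYP-D3(BJ)/def2-SVP in the gas phase.

Now walk through the kinds of energy, one at a time. Zero-point energy comes in with a barrier of 8.3 kcal/mol in electronic energy with zero-point energy above the separated molecules at ωB97M-V/def2-TZVP//B3LYP-D3(BJ)/def2-SVP in the gas phase. Enthalpy is the next stop, and there we meet a barrier of 8.0 kcal/mol in enthalpy above the separated molecules at ωB97M-V/def2-TZVP//B3LYP-D3(BJ)/def2-SVP in the gas phase. Then comes free energy, with a barrier of 17.9 kcal/mol in free energy (harmonic, 1 atm) above the separated molecules at ωB97M-V/def2-TZVP//B3LYP-D3(BJ)/def2-SVP in the gas phase. Changing the standard state gives a barrier of 16.0 kcal/mol in free energy (harmonic, 1 M) above the separated molecules at ωB97M-V/def2-TZVP//B3LYP-D3(BJ)/def2-SVP in the gas phase.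

There is one more choice to make, and it concerns the soft vibrations. The treatment of low modes after Grimme gives each vibration an entropy between that of a harmonic oscillator and that of a free rotor, closer to the rotor the softer the vibration, while zero-point energy and enthalpy stay harmonic. This treatment brings a barrier of 19.1 kcal/mol in free energy (low modes after Grimme, 1 atm) above the separated molecules at ωB97M-V/def2-TZVP//B3LYP-D3(BJ)/def2-SVP in the gas phase. With the other standard state, the calculation arrives at a barrier of 17.2 kcal/mol in free energy (low modes after Grimme, 1 M) above the separated molecules at ωB97M-V/def2-TZVP//B3LYP-D3(BJ)/def2-SVP in the gas phase.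

Next, keep the structures fixed and change only the method. On the geometries optimised at B3LYP-D3(BJ)/def2-SVP, the saddle point's and those of the minima on both sides, the barrier in electronic energy above the separated molecules in the gas phase comes to 2.0 kcal/mol at B3LYP-D3(BJ)/def2-SVP, 5.1 kcal/mol at B3LYP-D3(BJ)/def2-TZVP, 7.6 kcal/mol at M06-2X/6-311+G(d,p), 8.7 kcal/mol at M06-2X/def2-TZVP and 8.1 kcal/mol at ωB97M-V/def2-TZVP. Let us take the differences in turn. Set against B3LYP-D3(BJ)/def2-SVP, B3LYP-D3(BJ)/def2-TZVP//B3LYP-D3(BJ)/def2-SVP raises the barrier, counted from the separated molecules, by 3.1 kcal/mol, both in electronic energy in the gas phase. Next, set against B3LYP-D3(BJ)/def2-SVP, M06-2X/6-311+G(d,p)//B3LYP-D3(BJ)/def2-SVP raises the barrier, counted from the separated molecules, by 5.6 kcal/mol, both in electronic energy in the gas phase. And set against B3LYP-D3(BJ)/def2-SVP, M06-2X/def2-TZVP//B3LYP-D3(BJ)/def2-SVP raises the barrier, counted from the separated molecules, by 6.7 kcal/mol, both in electronic energy in the gas phase.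

The medium remains, and a continuum can be placed around the molecules. Here is the first pair of models. Going from the gas phase to a conductor-like polarizable continuum model of toluene at B3LYP-D3(BJ)/def2-SVP, in electronic energy, raises the barrier, counted from the separated molecules, by 1.7 kcal/mol. Likewise, going from the gas phase to the SMD (solvation model based on density) continuum model of toluene at B3LYP-D3(BJ)/def2-SVP, in electronic energy, raises the barrier, counted from the separated molecules, by 1.5 kcal/mol. Now the second pair. Going from the gas phase to a conductor-like polarizable continuum model of acetonitrile at B3LYP-D3(BJ)/def2-SVP, in electronic energy, raises the barrier, counted from the separated molecules, by 3.1 kcal/mol. Likewise, going from the gas phase to the SMD (solvation model based on density) continuum model of acetonitrile at B3LYP-D3(BJ)/def2-SVP, in electronic energy, raises the barrier, counted from the separated molecules, by 3.0 kcal/mol.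

Where does the step lead, then? The path ends at the ring `CC(=O)c1cc(Cl)n(C)n1`, and for this end the calculation offers a reaction energy in electronic energy between the minima at the two ends of the path at B3LYP-D3(BJ)/def2-SVP in the gas phase that comes to -112.6 kcal/mol. The same two minima also carry a reaction energy in electronic energy between the minima at the two ends of the path at ωB97M-V/def2-TZVP//B3LYP-D3(BJ)/def2-SVP in the gas phase that comes to -117.3 kcal/mol.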